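What could a forecaster see before any calculation? It could see the structures, the bonds that change, the level and the medium. It could see no number from the calculation. The step as drawn is `C[Si](C)(C)[c:3]1[cH:5][cH:2]o[cH:1]1.FC(F)[CH:4]=[O:7]>>C[Si](C)(C)[C:3]1=[CH:5][C@@H:2]2O[C@H:1]1[C@H:4](C(F)F)[O:7]2`. The step drawn here, read from left to right, is a hetero-Diels-Alder reaction of a diene with a heterodienophile. Partner A is `C[Si](C)(C)[c:3]1[cH:5][cH:2]o[cH:1]1`, which bears C1, C2, C3 and C5, and partner B is `[O:7]=[CH:4]C(F)F`, which bears C4 and O7. Reading the drawing, C1 and C2 are the two ring carbons beside the ring oxygen, and the trimethylsilyl group stands on C3. Two bonds form, C1-C4 and C2-O7. C4-O7 drops to a single bond, and C3-C5 rises to a double bond.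

What would somebody holding only these structures say? The forecaster reasoned that the ring would have to give up its stabilisation. It argued that the carbonyl would be a reluctant partner with its strong, polar pi bond. The difluoromethyl group should help by making the carbonyl carbon more electrophilic, and the trimethylsilyl group should help as a mild donor. The forecaster judged that this help would leave the step demanding. It expected the polarity of the carbonyl to make the two new bonds unequal. C1 should attack the electrophilic carbon C4 and so give the shorter contact, while C2-O7 should stay long. The forecaster reasoned that the demanding climb would keep the transition state from being early, and that the long C2-O7 would keep it from looking like the product. The forecaster concluded that the transition state would be central.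

The geometry has to be settled before anything else. How close are C1 and C4 at the top of the path? The path ends with C1-C4 at 1.57 Å at the product end of the path, and the optimised structure has C1-C4 at 1.84 Å at the transition state. The forecast of 2.05 Å for C1-C4 proved 0.21 Å too long.

The oxygen end comes next. The close of the path holds C2-O7 at 1.46 Å at the product end of the path, and the optimised structure has C2-O7 at 2.05 Å at the transition state. The forecast of 2.45 Å for C2-O7 proved 0.40 Å too long.

What does it cost to reach that structure, and what does the whole step return? The level is ωB97M-V/def2-TZVP//B3LYP-D3(BJ)/def2-SVP in the gas phase, the energies are given in electronic energy and a barrier is counted from the separated molecules, unless something else is named. Between the two ends of the path, the calculation finds a -5.5 kcal/mol reaction energy at ωB97M-V/def2-TZVP//B3LYP-D3(BJ)/def2-SVP in the gas phase, in electronic energy, between the separate, relaxed molecules of the two sides. Who pays for the climb? The electronic distortion energy of partner A at B3LYP-D3(BJ)/def2-SVP in the gas phase, 28.9 kcal/mol, is larger than that of partner B, 20.4 kcal/mol. The 28.9 kcal/mol of electronic energy to distort partner A, the 20.4 kcal/mol of electronic energy to distort partner B and the electronic interaction energy of -36.7 kcal/mol between them add up to the barrier of 12.6 kcal/mol in electronic energy above the separated molecules at B3LYP-D3(BJ)/def2-SVP in the gas phase. Which pairing of frontier orbitals has the narrower gap? The gap from the HOMO of partner A to the LUMO of partner B at B3LYP-D3(BJ)/def2-SVP, 4.4 eV, is smaller than the gap from the HOMO of partner B to the LUMO of partner A at B3LYP-D3(BJ)/def2-SVP, 8.1 eV.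

How much does the height depend on the method? On the geometries optimised at B3LYP-D3(BJ)/def2-SVP, the saddle point's and those of the minima on both sides, the barrier in electronic energy above the separated molecules in the gas phase comes to 12.6 kcal/mol at B3LYP-D3(BJ)/def2-SVP, 19.5 kcal/mol at B3LYP/6-31G(d), 11.0 kcal/mol at B3LYP-D3(BJ)/6-31G(d), 15.2 kcal/mol at M06-2X/6-311+G(d,p) and 16.3 kcal/mol at ωB97M-V/def2-TZVP. The blind forecast of 27.0 kcal/mol for the barrier in electronic energy above the separated molecules at ωB97M-V/def2-TZVP//B3LYP-D3(BJ)/def2-SVP in the gas phase proved 10.7 kcal/mol too high.

One question remains: what does the top of the path look like? The path has a single stage. Bond orders and charges give a measure that lengths alone cannot, and by bond order is meant the Wiberg bond order in the IAO basis, by charge the IAO charge, at B3LYP-D3(BJ)/def2-SVP. How much charge has crossed between the partners? Partner A has given up 0.33 e of charge at the transition state, and partner B has taken up 0.33 e of charge at the transition state. For the new bonds, the bond order of C2-O7 at the transition state, 0.35, is smaller than that of C1-C4, 0.61. The carbonyl bond stands at a C4-O7 bond order of 1.34 at the transition state. C1-C4 has covered 64% of the way to its product bond order, and C2-O7 has covered 38% of the way to its product bond order. On average the two forming bonds stand at 51% of their change in bond order. The blind forecast that the transition state would be central holds: the transition state is central.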